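`[BH3-:4][NH3+:6].C[C:3](C)=[N:1]c1ccncc1`

We have two bonds to make, H6-N1 and H4-C3, and two to break, H6-N6 and B4-H4, and here is the whole line on the board: `[BH3-:4][NH3+:6].C[C:3](C)=[N:1]c1ccncc1>>[BH2:4][NH2:6].C[CH:3](C)[NH:1]c1ccncc1`. As drawn, from left to right, this step is a transfer of two hydrogens from an amine borane to an imine. Let us read the left side slowly. In the amine borane `[BH3-:4][NH3+:6]`, N6 carries H6 and B4 carries H4, N6 and B4 are bonded to each other, and the drawing puts a formal plus on N6 and a formal minus on B4. In the imine `C[C:3](C)=[N:1]c1ccncc1`, C3 carries two methyl groups and a double bond to N1, and N1 carries the ring. The ring has six atoms, one of them a nitrogen. On the right side, the former H6 stands on N1 and the former H4 stands on C3 in `C[CH:3](C)[NH:1]c1ccncc1`, and N6 and B4 remain bonded in `[BH2:4][NH2:6]`, with both formal charges gone. C3-N1 drops to a single bond. Both hydrogens leave the amine borane and both arrive on the imine. H6 travels from nitrogen to nitrogen, H4 from boron to carbon.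

We want to follow those two hydrogens along the path, and for that we need a common language. Unless something else is named, an energy here is an electronic energy at B3LYP-D3(BJ)/def2-SVP in the gas phase, and a barrier is counted from the complex of the two partners. The bond orders are of Wiberg's kind, in the IAO basis.

Now our eyes go to H6 and H4 on the computed path: at 2% of the stretch of the path in which the bonds change the electronic energy at B3LYP-D3(BJ)/def2-SVP in the gas phase is 10.8 kcal/mol above the complex of the two partners, with H6-N1 at 1.71 Å (bond order 0.13), H4-C3 at 2.06 Å (0.05), H6-N6 at 1.05 Å (0.77), B4-H4 at 1.22 Å (0.92).

Where does the transition state lie? The transition state lies at 32% of the stretch of the path in which the bonds change. How far have the bond changes come there? Judged by how far the bond changes have come at the transition state, 37% on average (under 40% early, over 60% late), the transition state is early; the per cent of the stretch says where it lies on the way, which is another measure. How high does the transition state stand? The calculation gives a barrier of 19.7 kcal/mol in electronic energy above the complex of the two partners at B3LYP-D3(BJ)/def2-SVP in the gas phase. Right beside it we write a barrier of 25.0 kcal/mol in electronic energy above the complex of the two partners at ωB97M-V/def2-TZVP//B3LYP-D3(BJ)/def2-SVP in the gas phase.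

Which of the two new bonds has come further at the transition state, H6-N1 or H4-C3? H6-N1 and H4-C3 are about equally far along at the transition state. Do H6-N1 and H4-C3 change together or one after the other along the path? Along the path H6-N1 and H4-C3 change together. For the marks on our board, H6-N1 reaches half of its change at 35% of the stretch of the path in which the bonds change, and H4-C3 reaches half of its change at 38% of that stretch. Where along the stretch do H6-N6 and B4-H4, the two bonds that break, reach their mark? In the calculation, H6-N6 reaches half of its change at 35% of that stretch, and B4-H4 reaches half of its change at 37% of that stretch. The path runs in one stage.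

We go on to N1 and C3, the atoms that receive H6 and H4, and look at the same four bonds: at 50% of the stretch of the path in which the bonds change the electronic energy at B3LYP-D3(BJ)/def2-SVP in the gas phase is 3.0 kcal/mol above the complex of the two partners, with H6-N1 at 1.04 Å (bond order 0.76), H4-C3 at 1.16 Å (0.73), H6-N6 at 1.64 Å (0.14), B4-H4 at 1.61 Å (0.20). The point at 50% of that stretch is not the path's end: its energy stands 26.3 kcal/mol above the minimum at the product end of the path. The calculation gives a -23.3 kcal/mol reaction energy in electronic energy between the minima at the two ends of the path at B3LYP-D3(BJ)/def2-SVP in the gas phase.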